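How high is the barrier when one aromatic ring swings past its neighbour? I have one calculation to lean on. Both geometries and energies were obtained with OrbMol v2, a neural network potential. Still, I begin with the drawings.

I take `[cH:3]1ccc[c:4]([O:10]C)[c:9]1-[c:1]1[c:7](cc2c(sc(n2)NC(NCC)=O)[cH:6]1)[O:5]C`, molecule A. The bond C1-C9 joins a benzene ring fused to a thiazole to a separate benzene ring. A urea chain sits on the thiazole.

Then I take `[cH:18]1[c:19]([c:15](cc(Br)c1)[O:20]C)-[c:14]1[n:12](-[c:16]2c(cc(C(=O)N)cc2)C)c(c[cH:13]1)CCC(O)=O`, molecule B. The bond C19-C14 joins a bromine-bearing benzene ring to a pyrrole ring. A propanoic acid chain sits on the pyrrole. A benzene ring with an amide group hangs from N12.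

I see the shared task. Each shows a turn about the bond between two aromatic rings, through the flat form. Both axes run between ring atoms, and each molecule carries a methoxy oxygen on an edge that must pass the other ring. The rings differ, though. Molecule A has six-membered rings on both sides. Molecule B has a six-membered ring facing a five-membered ring.

I start with A and list the neighbours. Of the four atoms beside the axis of molecule A, C6 bears a hydrogen, C7 bears a methoxy group, C3 bears a hydrogen and C4 bears a methoxy group. Going through the plane brings C7 of molecule A past C3 and C6 past C4. I follow the angles. At the outset the twist about C1-C9 of molecule A is about 60°, at the top 0°, at the finish about 60°. The dihedral angle C7-C1-C9-C4 of molecule A is 180° at the top. C1-C9 of molecule A is 1.49 Å at the outset, 1.51 Å at the top and 1.49 Å at the finish. The angle C7-C1-C9 of molecule A goes from 121° at the outset to 124° at the top and to 121° at the finish.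

I locate the atoms on each edge. O5 hangs from the methyl ether on C7, and H3 sits on C3. On the edge where C7 of molecule A faces C3, the closest contact at the top is O5···H3 at 1.92 Å. H6 sits on C6, and O10 belongs to the ether on C4. At the top, where C6 of molecule A meets C4, H6···O10 is down to 1.91 Å.

I need the scale now. Barriers start from the starting form, as gas-phase electronic energy. I read off a climb of 10.1 kcal/mol to the saddle point for molecule A. One starting conformer of each molecule was followed. I check both ends of the path. End minus start of molecule A comes to 0.0 kcal/mol, and the two count as level.

I turn to B and repeat the routine. Of the four atoms beside the axis of molecule B, C15 bears a methoxy group, C18 bears a hydrogen, N12 bears an aryl ring and C13 bears a hydrogen. Going through the plane brings C15 of molecule B past C13 and C18 past N12. The angle between the two ring planes of molecule B is about 55° at the outset, 0° at the top and about 55° at the finish. The dihedral angle C15-C19-C14-N12 of molecule B is 179° at the top. At the outset C19-C14 of molecule B is 1.47 Å, at the top 1.48 Å, at the finish 1.47 Å. The angle C19-C14-N12 of molecule B is 121° at the outset, 125° at the top and 122° at the finish.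

Again I find the atoms. O20 is the ether oxygen on C15, and H13 sits on C13. At the top, where C15 of molecule B meets C13, O20···H13 is down to 2.13 Å. H18 sits on C18, and C16 is the ring atom attached to N12. Where C18 of molecule B passes N12, the nearest approach is H18···C16 at 2.21 Å.

The energies come next, and I write down a barrier of 4.7 kcal/mol for molecule B. The end minus the start of molecule B is 0.6 kcal/mol, too little to call one the lower.

I note the origin of these energies. The potential was trained to match ωB97M-V/def2-TZVPD. I note the path as well. A single saddle point was found for each molecule, and others may exist. I put the pair side by side. From molecule B to molecule A the barrier goes up by 5.4 kcal/mol. I glance again over the whole drawings. The molecules differ in more than the groups beside the axis.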